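`Fc1cccc([C:6]2=[CH:3][C@@H:4]3O[C@H:2]2[CH:8]=[CH:5]3)c1`

A fluorinated aryl ring stands on C6, and C6 is doubly bonded to C3. Next to C6 lies the bridgehead C2; next to C3 lies the other bridgehead, C4. An oxygen bridge joins C2 and C4, and a second bridge of two carbons, C8 and C5, joins them as well, with a double bond between its atoms and one hydrogen on each. The reaction as drawn is `Fc1cccc([C:6]2=[CH:3][C@@H:4]3O[C@H:2]2[CH:8]=[CH:5]3)c1>>Fc1cccc(-[c:6]2[cH:3][cH:4]o[cH:2]2)c1.[CH:5]#[CH:8]`. As drawn, from left to right, this step is a retro-Diels-Alder loss of an alkyne from a 7-oxanorbornadiene to a furan. Two bonds must break, C4-C5 and C2-C8, and both end at the bridgeheads. That releases C8 and C5 as the alkyne, and C8-C5 rises to a triple bond. The aryl group stays on C6. The five-membered ring of C2, C6, C3, C4 and the oxygen stays closed and becomes the furan: C3-C6 drops to a single bond, while C4-C3 and C6-C2 each rise to a double bond.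

The saddle point and the minima on both sides were optimised at B3LYP-D3(BJ)/def2-SVP, and each other level named below is a single point on those geometries. Two questions stand open. How high is the barrier at each level? How far does each number lie from the one at the geometry's own level? Barriers are counted from the reactant at its lowest located minimum; unless something else is named they are given in electronic energy, in the gas phase, at B3LYP-D3(BJ)/def2-SVP. The step faces a 36.9 kcal/mol barrier in electronic energy above the reactant at its lowest located minimum at B3LYP-D3(BJ)/def2-SVP in the gas phase. The single points then give a 39.2 kcal/mol barrier in electronic energy above the reactant at its lowest located minimum at B3LYP/6-31G(d)//B3LYP-D3(BJ)/def2-SVP in the gas phase. The next one brings a 38.0 kcal/mol barrier in electronic energy above the reactant at its lowest located minimum at M06-2X/def2-TZVP//B3LYP-D3(BJ)/def2-SVP in the gas phase. The last one comes to a 42.2 kcal/mol barrier in electronic energy above the reactant at its lowest located minimum at ωB97X-D/def2-TZVP//B3LYP-D3(BJ)/def2-SVP in the gas phase.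

Now the reaction energies. The step as drawn carries a 15.2 kcal/mol reaction energy in electronic energy between the separate, relaxed molecules of the two sides at B3LYP-D3(BJ)/def2-SVP in the gas phase. Next stands a 13.0 kcal/mol reaction energy in electronic energy between the separate, relaxed molecules of the two sides at B3LYP/6-31G(d)//B3LYP-D3(BJ)/def2-SVP in the gas phase. Then comes a 12.4 kcal/mol reaction energy in electronic energy between the separate, relaxed molecules of the two sides at M06-2X/def2-TZVP//B3LYP-D3(BJ)/def2-SVP in the gas phase. The final entry is a 15.1 kcal/mol reaction energy in electronic energy between the separate, relaxed molecules of the two sides at ωB97X-D/def2-TZVP//B3LYP-D3(BJ)/def2-SVP in the gas phase.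

What separates each single point from the geometry's own level? Going from B3LYP-D3(BJ)/def2-SVP to B3LYP/6-31G(d)//B3LYP-D3(BJ)/def2-SVP, in electronic energy in the gas phase, raises the barrier, counted from the reactant at its lowest located minimum, by 2.3 kcal/mol. Turning to the next level, going from B3LYP-D3(BJ)/def2-SVP to M06-2X/def2-TZVP//B3LYP-D3(BJ)/def2-SVP, in electronic energy in the gas phase, raises the barrier, counted from the reactant at its lowest located minimum, by 1.1 kcal/mol. For the last, going from B3LYP-D3(BJ)/def2-SVP to ωB97X-D/def2-TZVP//B3LYP-D3(BJ)/def2-SVP, in electronic energy in the gas phase, raises the barrier, counted from the reactant at its lowest located minimum, by 5.2 kcal/mol.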